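Two bonds have to be made in `Fc1cccc([N:7]=[N+:9]=[N-:3])c1.C[C:2]#[C:8]Br>>C[c:2]1[n:3][n:9][n:7](-c2cccc(F)c2)[c:8]1Br`: N7-C8 and N3-C2. The three bonds N7-N9, N9-N3 and C8-C2 stay in place and go down in order. The step drawn here, read from left to right, is a 1,3-dipolar cycloaddition of an azide to an alkyne.

Now the partners, one at a time. The azide is `[N-:3]=[N+:9]=[N:7]c1cccc(F)c1`, a chain of three nitrogens on a benzene ring. N7 is the nitrogen bonded to that ring. N9 is the middle nitrogen and carries the formal plus charge. N3 is the outer nitrogen and carries the formal minus charge. N7-N9 and N9-N3 are both drawn as double bonds. The benzene ring also bears a fluorine, with one ring carbon between the carbon bearing fluorine and the carbon bearing N7, so the fluorine is meta to the azide group. Note for later: the fluorine sits on none of the reacting atoms. What N7 itself bears is the whole fluorophenyl group.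

The alkyne is `C[C:2]#[C:8]Br`. C8-C2 is the triple bond as drawn. C8 bears a bromine and C2 bears a methyl group, so each alkyne carbon has one substituent, and the two substituents differ.

The pairing as drawn: N7 bonds to C8, the carbon with the bromine, and N3 bonds to C2, the carbon with the methyl group. Three reacting atoms come from the azide and two from the alkyne.

The product is `C[c:2]1[n:3][n:9][n:7](-c2cccc(F)c2)[c:8]1Br`, a triazole. Going round its ring: N7, N9, N3, C2, C8, then back to N7 through the new bond N7-C8. The three nitrogens stay in a row, and the two carbons stay neighbours. All substituents are carried over: the fluorophenyl group on N7, the methyl group on C2, the bromine on C8. N9 and N3 bear nothing. So the nitrogen with the fluorophenyl group stands next to the carbon with the bromine, and the methyl carbon stands next to N3. The formal charges of the azide are gone, and the product is drawn neutral. The carbon-bromine bond is present on both sides of the arrow.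

At the saddle point the reacting atoms N7, N9, N3, C2 and C8 form a ring of five atoms.

A bond's progress is the share made of its change in Wiberg bond order from end to end of the path; the energies, electronic, in the gas phase, at B3LYP-D3(BJ)/def2-SVP, count from the complex of the two partners. 21.8 kcal/mol is the barrier, -64.0 kcal/mol the reaction energy. The saddle point has N7-C8 at 2.26 Å (bond order 0.24) and N3-C2 at 2.15 Å (bond order 0.30). 21%: so far, on the mean, the two forming bonds have come at the saddle point; over 145 steps of the class, computed alike, the median is 22%, and the middle eight tenths run from 21% to 24%: this step lies at the lower edge of that span, within a point of its end. Halved at the median of their reaction energies, -66.6 kcal/mol, these steps show a median of 21% at the saddle points of the more downhill half and of 22% in the other half: within a point of each other: in this class the two halves do not part; this step is of the less downhill half. Its class beside two others computed alike, in the order of their median reaction energies; each gives that median and the median of how far the bonds have come at the saddle points: this step's own class, 145 steps: -66.6 kcal/mol, 22%; 53 steps of the kind a [2+2] cycloaddition of a ketene with an alkene to a cyclobutanone: -28.4 kcal/mol, 41%; 44 steps of the kind a loss of carbon dioxide from a 1,3,4-oxathiazol-2-one to a nitrile sulfide: +8.6 kcal/mol, 62%. Eight of ten or more of the steps of this step's class keep within 2 points of its median; allow for as much on a next step of the class.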